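As drawn, the reacting atoms carry their groups plainly: in `C/[N:3]=[N+:9](\C)[N-:1]C(=O)C(F)(F)F` a trifluoroacetyl group stands on N1 and methyl groups stand on N3 and on the central N9, while in `C[C:2]([N+](=O)[O-])=[CH2:4]` C2 bears a nitro group and a methyl group, and C4 is an unsubstituted methylene end. These two molecules are joined in `C[N:3]1[N:9](C)[N:1](C(=O)C(F)(F)F)[C@@:2](C)([N+](=O)[O-])[CH2:4]1`.

The step drawn here, read from left to right, is a 1,3-dipolar cycloaddition of an azimine to an alkene.

The azimine is an open chain of three nitrogen atoms, with N3 joined to N9 by a double bond. Its formal positive charge lies on N9 and its formal negative charge on N1. The alkene partner is a nitroalkene, and its carbon-carbon double bond is C4-C2.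

The product side holds one molecule, a saturated five-membered ring in which the azimine supplies three nitrogen atoms and the alkene supplies two carbon atoms. Two bonds are new. N3-C4 forms between one end of the nitrogen chain and the methylene end of the alkene. N1-C2 forms between the acylated end of the chain and the carbon that bears the nitro group. As drawn, no bond between labelled atoms breaks outright: N3-N9 drops to a single bond, and C4-C2 drops to a single bond. The formal charges on N9 and N1 are gone on the product side. C2 is now a stereocentre, drawn with one configuration.

Geometries, harmonic frequencies and energies are all computed at B3LYP-D3(BJ)/def2-SVP in the gas phase; the class is one in which two molecules become one; both reaction energies are differences between the separate, relaxed molecules of the two sides, product side less reactant side; free energies are for ideal gases at 298.15 K, each species at 1 atm. For this step the calculation gives a reaction energy of -46.7 kcal/mol in electronic energy and of -26.6 kcal/mol in free energy: its correction is +20.1 kcal/mol. The entropy term alone comes to +16.8 kcal/mol: the product is one molecule where two moved and turned freely, and that motion is now vibration; the rest of the correction, +3.3 kcal/mol, is zero-point energy and thermal enthalpy. Leaving the class aside and counting all 22,021 computed steps in which two molecules become one, none larger than 28 non-hydrogen atoms, the correction has a median of +18.1 kcal/mol, and four in five lie between +16.1 kcal/mol and +19.7 kcal/mol; for a similar step of a class not counted here: add 18.1 kcal/mol to its electronic reaction energy; margin 2.0 kcal/mol. The margin is too narrow for some kinds of joining, though, whose correction is only about 15 kcal/mol. In this one class 232 steps are counted: median correction +19.0 kcal/mol, four fifths of them between +17.4 kcal/mol and +19.8 kcal/mol; the step told here stands over that range. Knowing the class sharpens the estimate: add 19.0 kcal/mol to the electronic reaction energy of a further step to reach the one in free energy, margin 1.6 kcal/mol (how far that range reaches from its median); the margins told here describe the correction's spread, not the reaction energy's accuracy. On this step the coarser rule gives -28.6 kcal/mol against -26.6 kcal/mol computed: 2.0 kcal/mol apart, inside the coarser rule's margin of 2.0 kcal/mol. The class's rule on this step: -46.7 kcal/mol plus 19.0 kcal/mol gives -27.7 kcal/mol, 1.1 kcal/mol from the computed -26.6 kcal/mol, inside the class's margin of 1.6 kcal/mol; here the class's rule comes nearer; a step beyond the end of the class's range that lies nearer the median can still lie inside the class's margin, which is that range's longer side.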